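`C[C:4](=[S:9])[O:2][c:5]1cccc(C#N)c1`

A methyl group sits on C4 in the step as drawn, `C[C:4](=[S:9])[O:2][c:5]1cccc(C#N)c1>>C[C:4]([S:9][c:5]1cccc(C#N)c1)=[O:2]`. C4 also bears S9 through a double bond and O2 through a single bond, and O2 links it to C5, a carbon of a benzene ring. That ring carries one other group, a cyano group, meta to C5. On the product side the ring and its cyano group are unchanged, and C5 bears S9 where it bore O2. The methyl group stays on C4.

Which bonds change? C5-O2 breaks and C5-S9 forms. O2-C4 rises to a double bond, and C4-S9 drops to a single bond. As drawn, no bond to the methyl group or the cyano group changes. As drawn, from left to right, this step is a 1,3 shift of an aryl group from oxygen to sulfur in O-aryl thiono compounds.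

On which geometries do the energies rest? The saddle point and the minima on both sides were optimised at B3LYP-D3(BJ)/def2-SVP, and each of the other levels here is a single point on those geometries. The setting, unless another is named: electronic energy, B3LYP-D3(BJ)/def2-SVP, the gas phase, with a barrier measured from the reactant at its lowest located minimum.

What does each change of level do to the barrier on these structures? Which way does the change of basis set go, which way the change to ωB97X-D/def2-SVP, and what of ωB97X-D/def2-TZVP, where both parts of the name differ?

Begin with the basis set alone: in electronic energy in the gas phase, the change from B3LYP-D3(BJ)/def2-SVP to B3LYP-D3(BJ)/def2-TZVP//B3LYP-D3(BJ)/def2-SVP lowers the barrier, counted from the reactant at its lowest located minimum, by 2.0 kcal/mol. Next, the basis set stays and the functional changes: in electronic energy in the gas phase, the change from B3LYP-D3(BJ)/def2-SVP to ωB97X-D/def2-SVP//B3LYP-D3(BJ)/def2-SVP raises the barrier, counted from the reactant at its lowest located minimum, by 4.2 kcal/mol. Last, functional and basis set both differ from the starting level: in electronic energy in the gas phase, the change from B3LYP-D3(BJ)/def2-SVP to ωB97X-D/def2-TZVP//B3LYP-D3(BJ)/def2-SVP raises the barrier, counted from the reactant at its lowest located minimum, by 2.2 kcal/mol.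

With the shifts settled, how high is the barrier itself at each level? Level after level on the same structures (the saddle point and the minima on both sides, from B3LYP-D3(BJ)/def2-SVP), the barrier in electronic energy above the reactant at its lowest located minimum in the gas phase reads 40.8 kcal/mol at B3LYP-D3(BJ)/def2-SVP, 38.8 kcal/mol at B3LYP-D3(BJ)/def2-TZVP, 45.0 kcal/mol at ωB97X-D/def2-SVP and 43.0 kcal/mol at ωB97X-D/def2-TZVP.

What reaction energy belongs to the same four levels? The calculation assigns the step a -11.1 kcal/mol reaction energy at B3LYP-D3(BJ)/def2-SVP in the gas phase, in electronic energy, between the reactant and the product, each at its lowest located minimum. Beside that stands a -13.3 kcal/mol reaction energy at B3LYP-D3(BJ)/def2-TZVP//B3LYP-D3(BJ)/def2-SVP in the gas phase, in electronic energy, between the reactant and the product, each at its lowest located minimum. The remaining pair is a -10.5 kcal/mol reaction energy at ωB97X-D/def2-SVP//B3LYP-D3(BJ)/def2-SVP in the gas phase, in electronic energy, between the reactant and the product, each at its lowest located minimum and a -12.7 kcal/mol reaction energy at ωB97X-D/def2-TZVP//B3LYP-D3(BJ)/def2-SVP in the gas phase, in electronic energy, between the reactant and the product, each at its lowest located minimum.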